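Start with what is drawn. The two carbonyl partners are `CC(=O)[C:5](N)=[O:1]`, the acetyl member, and `N[C:5](=[O:1])O`, the hydroxy member, and each meets the ether `COC`. Both carry an amino group on the carbonyl carbon C5. The same carbon bears the group that varies: acetyl in one partner, hydroxy in the other. The change sits directly on an atom that gains a bond. In the reaction `CC(=O)[C:5](N)=[O:1].C[O:4][CH3:3]>>CC(=O)[C:5](N)([O:1][CH3:3])[O:4]C`, O4-C5 forms, C3-O1 forms, C3-O4 breaks and C5-O1 drops to a single bond. The reacting atoms form a ring of four atoms at the transition state.

The forecaster reasoned that the barrier would depend on how willing C5 would be to accept the ether oxygen, and on how much stabilization of the carbonyl would be given up on the way to a tetrahedral carbon. The forecaster thought that the amino and hydroxy groups would both feed lone pairs into the carbonyl of the hydroxy member, and that C5 would be a poor electrophile there. The forecaster expected the second carbonyl of the acetyl member to withdraw electrons and to make C5 markedly more electrophilic, with no lone-pair donation to give up. The forecaster judged that a slight loss of basicity at O1 would be outweighed by the gain at C5. The forecaster concluded that the acetyl member would have the lower barrier, and it guessed a size for the gap as well.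

What follows is electronic energy at ωB97M-V/def2-TZVP on geometries from B3LYP-D3(BJ)/def2-SVP in the gas phase wherever nothing else is named, with each barrier counted from the complex of the two partners. The blind forecast that the acetyl member would have the lower barrier holds: the barrier in electronic energy above the complex of the two partners at ωB97M-V/def2-TZVP//B3LYP-D3(BJ)/def2-SVP in the gas phase for the hydroxy member, 92.3 kcal/mol, is higher than that for the acetyl member, 79.9 kcal/mol. As to the size of the gap, the blind forecast of 4.0 kcal/mol for the gap by which the acetyl member would lie below the other, both barriers taken in electronic energy above the complex of the two partners at ωB97M-V/def2-TZVP//B3LYP-D3(BJ)/def2-SVP in the gas phase, came out 8.4 kcal/mol too small. In the calculation, the barrier in electronic energy above the complex of the two partners at ωB97M-V/def2-TZVP//B3LYP-D3(BJ)/def2-SVP in the gas phase of the acetyl member lies 12.4 kcal/mol below that of the hydroxy member.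

Now the transition states. The group that was changed stands on C5, the atom that takes up O4. The bond to look at is O4-C5, then the two bonds at the methyl carbon, C3-O1 and C3-O4. The three bonds come out as O4-C5 at 1.58 Å and C3-O1 at 2.07 Å and C3-O4 at 1.98 Å at the transition state of the acetyl member. The calculation has O4-C5 at 1.56 Å and C3-O1 at 2.04 Å and C3-O4 at 1.96 Å at the transition state of the hydroxy member. Bond orders are Wiberg bond orders in the IAO basis, at B3LYP-D3(BJ)/def2-SVP. Read bond by bond, O4-C5 is further along than C3-O1 at the transition state of the acetyl member, and O4-C5 is further along than C3-O1 at the transition state of the hydroxy member. The two members are about the same in the O4-C5 distance, the C3-O4 distance, the mean share of their change in bond order that the three forming and breaking bonds have made and the synchronicity, all at the transition state. The transition state is central in both members.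

The step ends at `COC(N)(OC)C(C)=O` for one member and at `COC(N)(O)OC` for the other. For these end points, the calculation finds that the reaction energy in electronic energy between the minima at the two ends of the path at ωB97M-V/def2-TZVP//B3LYP-D3(BJ)/def2-SVP in the gas phase for the acetyl member, 11.8 kcal/mol, is lower than that for the hydroxy member, 20.5 kcal/mol.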